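I read the drawing first: `c1ccc([CH:9]=[N+:1]=[N-:3])cc1.c1coc([C:2]#[CH:7])n1>>c1ccc([C@H:9]2[N:1]=[N:3][CH:7]=[C:2]2c2ncco2)cc1`. A phenyl ring sits on C9, the carbon end of the diazo unit. C9 also carries one hydrogen. N1 is the middle nitrogen and N3 is the end nitrogen. On the alkyne, an oxazole ring sits on C2, and C7 carries a hydrogen. I commit to the bonds. C9-C2 forms. N3-C7 forms. C9-N1 drops to a single bond, and C2-C7 drops to a double bond. The new ring has five atoms. The step drawn here, read from left to right, is a 1,3-dipolar cycloaddition of a diazo compound to an alkyne.

How hard should this be? The forecaster reasoned that the rate would hang on the empty pi orbital of the alkyne. It thought the oxazolyl group should lower that orbital. It judged the alkyne a reasonably good partner. The forecaster reasoned that an alkyne would react somewhat more slowly than a comparable alkene. For the energy of the whole step, the forecaster reasoned that two strong sigma bonds would be gained for one alkyne pi bond and the pi system of the dipole. It expected a strongly exothermic step.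

Now I need numbers. Energies are given in electronic energy at ωB97M-V/def2-TZVP//B3LYP-D3(BJ)/def2-SVP in the gas phase and a barrier is counted from the separated molecules, unless something else is named. The climb comes out as an 11.0 kcal/mol barrier at ωB97M-V/def2-TZVP//B3LYP-D3(BJ)/def2-SVP in the gas phase, in electronic energy, above the separated molecules. On that climb, the blind forecast of 14.0 kcal/mol for the barrier in electronic energy above the separated molecules at ωB97M-V/def2-TZVP//B3LYP-D3(BJ)/def2-SVP in the gas phase was 3.0 kcal/mol too high.

I go through the kinds of energy, one at a time. Zero-point energy brings me to an 11.9 kcal/mol barrier at ωB97M-V/def2-TZVP//B3LYP-D3(BJ)/def2-SVP in the gas phase, in electronic energy with zero-point energy, above the separated molecules. Enthalpy brings me to an 11.6 kcal/mol barrier at ωB97M-V/def2-TZVP//B3LYP-D3(BJ)/def2-SVP in the gas phase, in enthalpy, above the separated molecules.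

The free energy of activation is the gap in free energy between the saddle point and the starting molecules, the quantity that enters a rate.

The harmonic treatment yields a 24.5 kcal/mol barrier at ωB97M-V/def2-TZVP//B3LYP-D3(BJ)/def2-SVP in the gas phase, in free energy (harmonic, 1 atm), above the separated molecules. The low-mode treatment yields a 25.6 kcal/mol barrier at ωB97M-V/def2-TZVP//B3LYP-D3(BJ)/def2-SVP in the gas phase, in free energy (low modes after Grimme, 1 atm), above the separated molecules. I change the standard state next. The harmonic case now reads as a 22.6 kcal/mol barrier at ωB97M-V/def2-TZVP//B3LYP-D3(BJ)/def2-SVP in the gas phase, in free energy (harmonic, 1 M), above the separated molecules. The low-mode case becomes a 23.7 kcal/mol barrier at ωB97M-V/def2-TZVP//B3LYP-D3(BJ)/def2-SVP in the gas phase, in free energy (low modes after Grimme, 1 M), above the separated molecules.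

Now I keep the geometries and swap the method. The barrier in electronic energy above the separated molecules in the gas phase, always with the saddle point and the minima on both sides as optimised at B3LYP-D3(BJ)/def2-SVP, comes to 7.5 kcal/mol at B3LYP-D3(BJ)/def2-SVP, 6.0 kcal/mol at B3LYP-D3(BJ)/6-31G(d), 10.6 kcal/mol at M06-2X/6-311+G(d,p), 9.2 kcal/mol at PBE0-D3(BJ)/def2-TZVP and 11.0 kcal/mol at ωB97M-V/def2-TZVP. I compare each with the starting method. First, going from B3LYP-D3(BJ)/def2-SVP to B3LYP-D3(BJ)/6-31G(d)//B3LYP-D3(BJ)/def2-SVP, in electronic energy in the gas phase, lowers the barrier, counted from the separated molecules, by 1.5 kcal/mol. Next, going from B3LYP-D3(BJ)/def2-SVP to PBE0-D3(BJ)/def2-TZVP//B3LYP-D3(BJ)/def2-SVP, in electronic energy in the gas phase, raises the barrier, counted from the separated molecules, by 1.7 kcal/mol. Then, going from B3LYP-D3(BJ)/def2-SVP to M06-2X/6-311+G(d,p)//B3LYP-D3(BJ)/def2-SVP, in electronic energy in the gas phase, raises the barrier, counted from the separated molecules, by 3.1 kcal/mol.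

Solvent is my last check on the climb. The barrier, counted from the separated molecules, rises by 1.6 kcal/mol on the way from the gas phase into a conductor-like polarizable continuum model of toluene, at B3LYP-D3(BJ)/def2-SVP, in electronic energy. Next, the barrier, counted from the separated molecules, rises by 3.0 kcal/mol on the way from the gas phase into a conductor-like polarizable continuum model of acetonitrile, at B3LYP-D3(BJ)/def2-SVP, in electronic energy. Then, the barrier, counted from the separated molecules, rises by 2.4 kcal/mol on the way from the gas phase into the SMD (solvation model based on density) continuum model of acetonitrile, at B3LYP-D3(BJ)/def2-SVP, in electronic energy.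

Where does the step lead? The path ends with a reaction energy of -50.9 kcal/mol at ωB97M-V/def2-TZVP//B3LYP-D3(BJ)/def2-SVP in the gas phase, in electronic energy, between the minima at the two ends of the path. The geometry method shows a reaction energy of -46.5 kcal/mol at B3LYP-D3(BJ)/def2-SVP in the gas phase, in electronic energy, between the minima at the two ends of the path. The separate molecules show a reaction energy of -57.6 kcal/mol at ωB97M-V/def2-TZVP//B3LYP-D3(BJ)/def2-SVP in the gas phase, in electronic energy, between the separate, relaxed molecules of the two sides. The blind forecast of -42.0 kcal/mol for the reaction energy in electronic energy between the separate, relaxed molecules of the two sides at ωB97M-V/def2-TZVP//B3LYP-D3(BJ)/def2-SVP in the gas phase was 15.6 kcal/mol too high.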